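Which way round does the alkyne `C#CC` add to the ketene `CC(=O)C(=C=O)c1ccncc1`, and how high is the barrier each way?

The structures come first. In `C[C:5](=[O:9])[C:10](c1ccncc1)=[C:4]=[O:6]`, C10 carries a pyridine ring and stands between two carbons. One is C5, which bears a methyl group and the acyl oxygen O9. The other is the ketene carbon C4, which bears O6. In `C[C:1]#[CH:7]`, C1 carries a methyl group and C7 carries a hydrogen. The four-atom chain O9, C5, C10, C4 takes up the two alkyne carbons, and each product as drawn holds a six-membered ring.

The fork lies in the turn of the alkyne. On the substituted carbon at acyl oxygen path, O9-C1 forms and C4-C7 forms, giving `Cc1cc(=O)c(-c2ccncc2)c(C)o1`: `C[C:5](=[O:9])[C:10](c1ccncc1)=[C:4]=[O:6].C[C:1]#[CH:7]>>C[c:5]1[o:9][c:1](C)[cH:7][c:4](=[O:6])[c:10]1-c1ccncc1`. On the substituted carbon at ketene carbon path, O9-C7 forms and C4-C1 forms, giving `Cc1occ(C)c(=O)c1-c1ccncc1`: `C[C:5](=[O:9])[C:10](c1ccncc1)=[C:4]=[O:6].C[C:1]#[CH:7]>>C[c:5]1[o:9][cH:7][c:1](C)[c:4](=[O:6])[c:10]1-c1ccncc1`. On both paths C5-C10 rises to a double bond, C1-C7 drops from a triple to a double bond, and O9-C5 and C10-C4 drop to single bonds.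

From these structures, the forecaster reasoned that C4 would be the electrophilic site of the ketene and that O9 would be its nucleophilic end. It reasoned that the methyl group on C1 would push electron density toward C7, which should then reach for C4. It thought that C1 would tolerate positive character next to O9. The forecaster argued that the methyl group on C1 would land at C4 beside the pyridine-bearing C10, and that the small atom O9 would leave that methyl group more room. The forecaster expected that the substituted carbon at acyl oxygen path would have the lower barrier. The forecaster judged that a weakly polarized alkyne would keep the gap between the two barriers limited.

What follows is electronic energy at ωB97M-V/def2-TZVP on geometries from B3LYP-D3(BJ)/def2-SVP in the gas phase wherever nothing else is named, with each barrier counted from the separated molecules. The blind forecast that the substituted carbon at acyl oxygen path would have the lower barrier holds: the barrier in electronic energy above the separated molecules at ωB97M-V/def2-TZVP//B3LYP-D3(BJ)/def2-SVP in the gas phase on the substituted carbon at acyl oxygen path, 19.8 kcal/mol, is lower than that on the substituted carbon at ketene carbon path, 24.5 kcal/mol. As for the size of the separation, the blind forecast of 3.0 kcal/mol for the gap by which the substituted carbon at acyl oxygen path would lie below the other, both barriers taken in electronic energy above the separated molecules at ωB97M-V/def2-TZVP//B3LYP-D3(BJ)/def2-SVP in the gas phase, came out 1.7 kcal/mol too small, which counts as a hit. In the calculation, the barrier in electronic energy above the separated molecules at ωB97M-V/def2-TZVP//B3LYP-D3(BJ)/def2-SVP in the gas phase of the substituted carbon at acyl oxygen path lies 4.7 kcal/mol below that of the substituted carbon at ketene carbon path. Of the two routes, then, the substituted carbon at acyl oxygen path is favoured over the substituted carbon at ketene carbon path, of the paths computed.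

Now for the saddle points themselves. Bond orders are Wiberg bond orders in the IAO basis, at B3LYP-D3(BJ)/def2-SVP. The saddle point of the substituted carbon at acyl oxygen path shows O9-C1 at 2.38 Å and C4-C7 at 1.96 Å at the transition state of the substituted carbon at acyl oxygen path. Of these two bonds, at the transition state of the substituted carbon at acyl oxygen path, C4-C7 is further along than O9-C1. The saddle point of the substituted carbon at ketene carbon path shows O9-C7 at 2.19 Å and C4-C1 at 2.04 Å at the transition state of the substituted carbon at ketene carbon path. For this pair, C4-C1 is further along than O9-C7 at the transition state of the substituted carbon at ketene carbon path.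

Where do the two saddle points stand on their paths? The transition state is early in both paths. How far have the forming bonds come? The mean share of their change in bond order that the two forming bonds have made at the transition state of the substituted carbon at ketene carbon path, 26%, and that at the transition state of the substituted carbon at acyl oxygen path, 23%, are about the same. How evenly do they share the change? The synchronicity at the transition state of the substituted carbon at ketene carbon path, 0.68, is larger than that at the transition state of the substituted carbon at acyl oxygen path, 0.39.

Turning to the two products, the reaction energy in electronic energy between the separate, relaxed molecules of the two sides at ωB97M-V/def2-TZVP//B3LYP-D3(BJ)/def2-SVP in the gas phase on the substituted carbon at acyl oxygen path, -60.0 kcal/mol, is lower than that on the substituted carbon at ketene carbon path, -58.0 kcal/mol. A second pair of barriers comes from the geometry's own level: the barrier in electronic energy above the separated molecules at B3LYP-D3(BJ)/def2-SVP in the gas phase on the substituted carbon at acyl oxygen path, 14.2 kcal/mol, is lower than that on the substituted carbon at ketene carbon path, 18.4 kcal/mol.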